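How do the bonds change in the step `Clc1ccccc1[C:2]#[N+:9][CH-:6]/[CH:8]=[CH:7]\[CH3:10]>>Clc1ccccc1/[CH:2]=[N:9]/[CH:6]=[CH:8]\[CH:7]=[CH2:10]`, and how does its barrier in two kinds of calculation stand among the steps of its class? C2, the nitrile carbon, bears an ortho-chlorophenyl ring and a triple bond to N9, which carries the formal positive charge. C10 is a methyl carbon on C7, and H10 is one of its three hydrogens. C7 is joined by a double bond to C8, and C8 by a single bond to C6, which bears one hydrogen and the formal negative charge. As drawn, from left to right, this step is a [1,6] shift of hydrogen from a methyl group, cis to the dipole on the far carbon of the vinyl group, to the nitrile carbon of a C-vinyl nitrile ylide, giving a 2-azatriene. C10 and C2 are the two ends of the chain that runs through C7, C8, C6 and N9. H10 passes from one end to the other: H10-C10 breaks and H10-C2 forms. Along the chain, C10-C7 rises to a double bond, C7-C8 drops to a single bond and C8-C6 rises to a double bond. In the product, `[CH2:10]=[CH:7]/[CH:8]=[CH:6]\[N:9]=[CH:2]\c1ccccc1Cl`, the formal charges are gone, C2 bears the former H10, the aryl ring and a double bond to N9, and C10 is a methylene end. Gas phase, electronic energies, barriers from the reactant at its lowest located minimum; the geometries come from B3LYP-D3(BJ)/def2-SVP. From B3LYP/def2-SVP to B3LYP-D3(BJ)/def2-SVP this step's barrier goes from 14.0 kcal/mol to 11.6 kcal/mol: by -2.4 kcal/mol. Among the 166 steps of its class computed alike the median move is -1.9 kcal/mol; between -3.2 kcal/mol and -0.7 kcal/mol lie eight of ten: this step lies inside that span. For a next step computed alike expect the barrier at B3LYP-D3(BJ)/def2-SVP within 1.3 kcal/mol of its barrier at B3LYP/def2-SVP plus the class's median: no fewer than eight of ten counted steps lay within the allowance. If nothing is added, this step's barrier at B3LYP/def2-SVP is 2.4 kcal/mol off the one at B3LYP-D3(BJ)/def2-SVP; the median puts the sum at 12.1 kcal/mol, a distance of 0.5 kcal/mol: within the allowance. The 166 steps counted do not include this step.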